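Question: how high is the barrier for the addition of `C1=CC1` to `C=CC(=O)c1ccco1`, and what does that figure depend on?

In `c1coc([C:8]([CH:7]=[CH2:2])=[O:9])c1` a furan ring sits on the carbonyl carbon C8, which also bears O9 and the vinyl group made of C7 and the methylene end C2. In `C1[CH:1]=[CH:4]1` the double bond C1-C4 is part of a ring of three carbon atoms. The product `c1coc([C:8]2=[CH:7][CH2:2][C@H:1]3C[C@H:4]3[O:9]2)c1` shows what must happen. C2-C1 forms and O9-C4 forms. C2-C7 drops to a single bond, C8-O9 drops to a single bond, C1-C4 drops to a single bond, and C7-C8 rises to a double bond. At the transition state the reacting atoms form a ring of six, and the approach is endo.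

The forecaster reasoned that the furan ring extends the conjugation of the carbonyl group and should make the ketone somewhat reluctant to react. It reasoned that the double bond inside the small ring would be unusually easy to engage, and that its conversion into single bonds should release energy beyond the ordinary gain of such an addition. The forecaster expected part of that gain to be offset by the lost conjugation and by the three-membered ring that stays in the product.

Now the convention: the level is ωB97M-V/def2-TZVP//B3LYP-D3(BJ)/def2-SVP in the gas phase and the energies are given in electronic energy, unless something else is named; a barrier is counted from the separated molecules. For this saddle point the calculation finds a barrier in electronic energy above the separated molecules at ωB97M-V/def2-TZVP//B3LYP-D3(BJ)/def2-SVP in the gas phase that comes to 11.1 kcal/mol. On that figure, the blind forecast of 17.0 kcal/mol for the barrier in electronic energy above the separated molecules at ωB97M-V/def2-TZVP//B3LYP-D3(BJ)/def2-SVP in the gas phase came out 5.9 kcal/mol too high. The product side lies at a reaction energy of -54.3 kcal/mol in electronic energy between the separate, relaxed molecules of the two sides at ωB97M-V/def2-TZVP//B3LYP-D3(BJ)/def2-SVP in the gas phase. The blind forecast of -42.0 kcal/mol for the reaction energy in electronic energy between the separate, relaxed molecules of the two sides at ωB97M-V/def2-TZVP//B3LYP-D3(BJ)/def2-SVP in the gas phase came out 12.3 kcal/mol too high.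

The starting point of the count comes next. The two partners form a complex on their way to the saddle point, and from there the same climb is a barrier in electronic energy above the complex of the two partners at ωB97M-V/def2-TZVP//B3LYP-D3(BJ)/def2-SVP in the gas phase that comes to 14.7 kcal/mol.

The level of theory is the second choice. On fixed geometries, the barrier in electronic energy above the separated molecules in the gas phase, always with the saddle point and the minima on both sides as optimised at B3LYP-D3(BJ)/def2-SVP, comes to 5.4 kcal/mol at B3LYP-D3(BJ)/def2-SVP, 5.8 kcal/mol at PBE0-D3(BJ)/def2-TZVP, 11.7 kcal/mol at ωB97X-D/6-311+G(d,p), 12.5 kcal/mol at ωB97X-D/def2-TZVP and 11.1 kcal/mol at ωB97M-V/def2-TZVP. Against the level of the geometry itself, in electronic energy in the gas phase, the change from B3LYP-D3(BJ)/def2-SVP to PBE0-D3(BJ)/def2-TZVP//B3LYP-D3(BJ)/def2-SVP moves the barrier, counted from the separated molecules, by 0.4 kcal/mol, which counts as about the same. By contrast, in electronic energy in the gas phase, the change from B3LYP-D3(BJ)/def2-SVP to ωB97X-D/def2-TZVP//B3LYP-D3(BJ)/def2-SVP raises the barrier, counted from the separated molecules, by 7.1 kcal/mol.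

The medium stands at the end. For the acetonitrile model, going from the gas phase to the SMD (solvation model based on density) continuum model of acetonitrile at B3LYP-D3(BJ)/def2-SVP, in electronic energy, raises the barrier, counted from the separated molecules, by 1.3 kcal/mol. For the toluene model, going from the gas phase to the SMD (solvation model based on density) continuum model of toluene at B3LYP-D3(BJ)/def2-SVP, in electronic energy, raises the barrier, counted from the separated molecules, by 1.4 kcal/mol.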